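`CC(C)[C@H:2]([CH:4]=[CH2:9])[N+:7](C)(C)[O-:6]>>CC(C)/[CH:2]=[CH:4]/[CH2:9][O:6][N:7](C)C`

`C[N+:7](C)([C@@H:2](c1ccccc1F)[CH:4]=[CH2:9])[O-:6]>>C[N:7](C)[O:6][CH2:9]/[CH:4]=[CH:2]/c1ccccc1F`

Read from left to right, both reactions drawn here are of one class: each is a [2,3]-Meisenheimer rearrangement of an allylic amine oxide.

The single change between the two structures is the group on C2: the isopropyl member carries an isopropyl group on that carbon, and the 2-fluorophenyl member carries a benzene ring with one fluorine on the ring carbon next to the point of attachment. The rest of each reactant is the same amine oxide. N7 bears a formal positive charge, two methyl groups, C2, and O6, which bears a formal negative charge. C2 holds one hydrogen and a vinyl unit, with a double bond between C4 and the terminal carbon C9. In the isopropyl member and the 2-fluorophenyl member alike, C9-O6 forms and C2-N7 breaks. C4-C2 rises to a double bond, and C9-C4 drops to a single bond. The varied group stands directly on a reacting atom, C2, which loses its bond to N7. O6 stays bonded to N7, and the formal charges are gone. The product of each member is a neutral hydroxylamine ether: N7 keeps its two methyl groups, and the chain from O6 runs through C9 to C4 and C2, drawn with a trans double bond between C4 and C2 and with the isopropyl group or the 2-fluorophenyl group at the end of the chain.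

All barriers here are electronic energies from one level, B3LYP-D3(BJ)/def2-SVP; a gap is called only where it is larger than 1.0 kcal/mol; both members' barriers are counted from the reactant at its lowest located minimum; the geometries come from the gas phase for both media.

The isopropyl member's barrier stands at 10.8 kcal/mol and the 2-fluorophenyl member's at 6.3 kcal/mol in the gas phase: the 2-fluorophenyl member has the lower barrier, by 4.5 kcal/mol.

In a conductor-like polarizable continuum model of acetonitrile the barrier is 13.9 kcal/mol for the isopropyl member and 8.2 kcal/mol for the 2-fluorophenyl member; the 2-fluorophenyl member's is the lower by 5.7 kcal/mol.

Going from the gas phase to the conductor-like model of acetonitrile, the barrier of the isopropyl member moves by +3.1 kcal/mol, that of the 2-fluorophenyl member by +1.9 kcal/mol; the 2-fluorophenyl member's barrier less the isopropyl member's makes a gap of -4.5 kcal/mol before the change and of -5.7 kcal/mol after, a move of 1.2 kcal/mol.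

With 128 pairs of 81 reactions of this class counted, the same change of medium moves a barrier by 4.5 kcal/mol in the median and a pair's gap by 0.8 kcal/mol, sizes without sign; eight of ten gaps move by 1.3 kcal/mol or less; of the 64 pairs with a called gap in the gas phase the order is the same in the conductor-like model of acetonitrile for 56, the other way round for none and too close to call for 8; the class's count takes in this pair too.

As for a further pair of this class, the gap in the conductor-like model of acetonitrile is estimated as the gap in the gas phase, plus or minus 1.3 kcal/mol in eight cases of ten; a barrier by itself moves by 4.5 kcal/mol in the median, at least twice as far as a gap (0.8 kcal/mol); what is counted is what the change of medium does to a pair's gap, not the error of the continuum model.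

The gap of this pair moves by 1.2 kcal/mol, which lies within the 1.3 kcal/mol that covers eight cases of ten; the order of the two holds, with the 2-fluorophenyl member the lower in the gas phase as in the conductor-like model of acetonitrile.

How often such an estimate holds was counted on some computed cases of the class; for further cases it may hold less often.

The gas-phase barriers are better taken from ωB97M-V/def2-TZVP, which on the same geometries gives 20.1 kcal/mol for the isopropyl member and 15.7 kcal/mol for the 2-fluorophenyl member.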